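Start with the groups on the drawing: `C[C:1]1=[CH:9]CC[CH:5]=[CH:3]1.COC(=O)[C:7]#[C:2]C>>COC(=O)[C:7]1=[C:2](C)[C@@H:5]2CC[C@H:9]1[C:1](C)=[CH:3]2`. On the ring, C1 carries a methyl group and stands between C9 and C3, each of which carries one hydrogen. C5 and C9 each carry one hydrogen as well, and each is tied to a methylene group of the saturated part of the ring. On the alkyne, C7 carries the methyl ester group and C2 carries a methyl group, so neither alkyne carbon bears a hydrogen. Two bonds form, C9-C7 and C5-C2, and C5 and C9 become the bridgehead carbons of the product. C9-C1 drops to a single bond, C3-C5 drops to a single bond, and C1-C3 rises to a double bond. C7-C2 drops to a double bond.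

As drawn, from left to right, this step is a Diels-Alder reaction with an alkyne as the dienophile.

Turning an acyl group about its bond to the alkyne carbon can give more than one saddle point, and only one of them is given here, so its barrier is not shown to be the lowest; in a check of twelve reactions of ester and ketone alkynes (b3lyp-d3bj with def2-svp, three starts each, one group turned) two or three were found, the next about as high as the lowest on ten.

The forecaster reasoned that the ester on C7 would lower the frontier orbital energy of the alkyne. It reasoned that a cyclic diene should have its ends ready for the approach. The forecaster argued that the linear alkyne would have to bend in the transition state. It expected the methyl on C2 to work against activation through some electron donation. The methyl on C1 was expected to help by raising the diene orbital energy. The forecaster concluded that the barrier should sit somewhat above a simple ethylene-type case.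

For the reaction energy, the forecaster reasoned that trading two pi bonds for two sigma bonds should release energy. It reasoned that the weaker second pi bond of the triple bond should make the alkyne case pay beyond the alkene case. The forecaster thought that the bicyclic framework and the lost diene conjugation should take some of that back.

Now for energies on all this. For what comes next, unless the sentence names something else, read every energy as electronic energy at ωB97M-V/def2-TZVP on geometries from B3LYP-D3(BJ)/def2-SVP in the gas phase and every barrier as measured from the separated molecules. The calculation puts the climb at a 21.2 kcal/mol barrier above the separated molecules, in electronic energy at ωB97M-V/def2-TZVP//B3LYP-D3(BJ)/def2-SVP in the gas phase. The blind forecast of 22.0 kcal/mol for the barrier in electronic energy above the separated molecules at ωB97M-V/def2-TZVP//B3LYP-D3(BJ)/def2-SVP in the gas phase lies 0.8 kcal/mol over the calculated value and counts as a hit.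

The same saddle point can be priced by other methods. With the saddle point and the minima on both sides kept as optimised at B3LYP-D3(BJ)/def2-SVP, the barrier in electronic energy above the separated molecules in the gas phase comes to 14.3 kcal/mol at B3LYP-D3(BJ)/def2-SVP, 25.4 kcal/mol at B3LYP/6-31G(d), 13.1 kcal/mol at PBE0-D3(BJ)/def2-SVP, 19.6 kcal/mol at ωB97X-D/def2-SVP and 21.2 kcal/mol at ωB97M-V/def2-TZVP. Set against the method that built the geometries, from B3LYP-D3(BJ)/def2-SVP to ωB97X-D/def2-SVP//B3LYP-D3(BJ)/def2-SVP the barrier, counted from the separated molecules, rises by 5.3 kcal/mol; both barriers are in electronic energy in the gas phase. Next, from B3LYP-D3(BJ)/def2-SVP to B3LYP/6-31G(d)//B3LYP-D3(BJ)/def2-SVP the barrier, counted from the separated molecules, rises by 11.1 kcal/mol; both barriers are in electronic energy in the gas phase. And from B3LYP-D3(BJ)/def2-SVP to PBE0-D3(BJ)/def2-SVP//B3LYP-D3(BJ)/def2-SVP the barrier, counted from the separated molecules, falls by 1.2 kcal/mol; both barriers are in electronic energy in the gas phase.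

Solvent comes last. In one model, the barrier, counted from the separated molecules, moves by 0.9 kcal/mol on the way from the gas phase into a conductor-like polarizable continuum model of acetonitrile, at B3LYP-D3(BJ)/def2-SVP, in electronic energy: the two values count as about the same. Staying with that solvent, the barrier, counted from the separated molecules, rises by 2.1 kcal/mol on the way from the gas phase into the SMD (solvation model based on density) continuum model of acetonitrile, at B3LYP-D3(BJ)/def2-SVP, in electronic energy. For the second solvent, the barrier, counted from the separated molecules, moves by 0.6 kcal/mol on the way from the gas phase into a conductor-like polarizable continuum model of toluene, at B3LYP-D3(BJ)/def2-SVP, in electronic energy: the two values count as about the same. With the other model, the barrier, counted from the separated molecules, rises by 2.2 kcal/mol on the way from the gas phase into the SMD (solvation model based on density) continuum model of toluene, at B3LYP-D3(BJ)/def2-SVP, in electronic energy.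

The step leads to `COC(=O)C1=C(C)[C@H]2C=C(C)[C@@H]1CC2`. The path ends at a reaction energy of -50.6 kcal/mol between the minima at the two ends of the path, in electronic energy at ωB97M-V/def2-TZVP//B3LYP-D3(BJ)/def2-SVP in the gas phase. The geometry method gives a reaction energy of -49.2 kcal/mol between the minima at the two ends of the path, in electronic energy at B3LYP-D3(BJ)/def2-SVP in the gas phase. The calculation also shows a reaction energy of -56.2 kcal/mol between the separate, relaxed molecules of the two sides, in electronic energy at ωB97M-V/def2-TZVP//B3LYP-D3(BJ)/def2-SVP in the gas phase. The blind forecast of -45.0 kcal/mol for the reaction energy in electronic energy between the separate, relaxed molecules of the two sides at ωB97M-V/def2-TZVP//B3LYP-D3(BJ)/def2-SVP in the gas phase lies 11.2 kcal/mol over the calculated value.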